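`CCCC(C)(C)[C:1]#[CH:8].C[S:3][OH:5]`

What changes in this step, bond by bond, and what does each reacting atom carry on either side?

C8-H5 and C1-S3 have to be made and O5-H5 has to be broken in `CCCC(C)(C)[C:1]#[CH:8].C[S:3][OH:5]>>CCCC(C)(C)[C:1](=[CH2:8])[S@:3](C)=[O:5]`. The step drawn here, read from left to right, is a syn addition of a sulfenic acid to an alkyne over five centres, giving the vinyl sulfoxide. On the left stand two molecules. The alkyne `[CH:8]#[C:1]C(C)(C)CCC` is terminal: C8 carries one hydrogen, and C1 carries a carbon that bears two methyl groups and a propyl chain. The sulfenic acid `C[S:3][OH:5]` has S3 bonded to a methyl group and to O5, and O5 bonded to H5. On the right stands one molecule, the vinyl sulfoxide `[CH2:8]=[C:1]([S@:3](C)=[O:5])C(C)(C)CCC`. H5 passes from O5 to C8, and C8 becomes a methylene end with two hydrogens. C8-C1 is drawn triple on the left and double on the right. C1 has three neighbours in the product: C8, S3 and the carbon with the two methyl groups. S3 there carries C1, the methyl group and O5, and it is drawn with a defined configuration. O5 has no hydrogen on the right, and its bond to sulfur is drawn double, where the acid has it single.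

The geometries come from B3LYP-D3(BJ)/def2-SVP and stay the same at both levels; a reaction energy is the difference between the separate, relaxed molecules of the two sides; electronic energies in the gas phase are used throughout. This step's reaction energy reads -25.1 kcal/mol at B3LYP-D3(BJ)/def2-SVP and -29.8 kcal/mol at B3LYP-D3(BJ)/def2-TZVP: a shift of -4.7 kcal/mol. Over 289 counted steps of this class, the shift has a median of -5.9 kcal/mol, eight of ten from -6.6 kcal/mol to -4.5 kcal/mol; among those counted, this step lies inside that span. On a further step of the class, take 5.9 kcal/mol off the value at B3LYP-D3(BJ)/def2-SVP, and the result estimates that step's reaction energy at B3LYP-D3(BJ)/def2-TZVP, allowing 1.4 kcal/mol, that span's farthest reach from its median; the margin is on the shift between the two levels alone, not on how accurate either level is. For this step the rule yields -25.1 kcal/mol less 5.9 kcal/mol, that is -31.0 kcal/mol; at B3LYP-D3(BJ)/def2-TZVP the calculation gives -29.8 kcal/mol, a gap of 1.2 kcal/mol, inside the margin.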